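Here is the step as drawn: `c1cncc([C:4]([CH:1]=[C:7]=[O:6])=[O:3])c1.FC(F)(F)[CH:5]=[O:9]>>FC(F)(F)[C@@H:5]1[O:3][C:4](c2cccnc2)=[CH:1][C:7](=[O:6])[O:9]1`. I start with what sits on each reacting atom. C4 carries the pyridine ring and the ketone oxygen O3. C4 is also bonded to C1, which bears one hydrogen. C1 is bonded to C7, the ketene carbon, and C7 holds O6. So O3, C4, C1 and C7 make a chain of four atoms with O3 and C7 at its ends. In the aldehyde, C5 carries the trifluoromethyl group and one hydrogen, and O9 is the carbonyl oxygen on C5. That gives me two atoms to set against the two ends of the chain.

The step drawn here, read from left to right, is a [4+2] cycloaddition of an alpha-oxoketene with a carbonyl compound to a 1,3-dioxin-4-one.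

Now the bonds. O3-C5 forms. C7-O9 forms. That makes two new bonds, and both join carbon to oxygen. I walk round the new ring as drawn: O3, C4, C1, C7, O9, C5, and back to O3. The ring in the drawn product has six atoms. C4-C1 rises to a double bond. O3-C4 drops to a single bond. C1-C7 drops to a single bond. C5-O9 drops to a single bond. C5 ends up holding O3, O9, the trifluoromethyl group and its hydrogen, and the drawing marks it as a stereocentre. The pyridine ring stays on C4.

I settle my terms before I go on. Bond orders are Wiberg bond orders in the IAO basis. Energies are given in electronic energy at B3LYP-D3(BJ)/def2-SVP in the gas phase, unless something else is named, and a barrier is counted from the complex of the two partners.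

I walk the path from the reactant end now. Where does the transition state lie? The transition state lies at 41% of the stretch of the path in which the bonds change. Judged by how far the bond changes have come, the transition state is early.

How high does it stand? The calculation gives a barrier in electronic energy above the complex of the two partners at B3LYP-D3(BJ)/def2-SVP in the gas phase that comes to 6.8 kcal/mol. Beside it goes a barrier in electronic energy above the complex of the two partners at ωB97M-V/def2-TZVP//B3LYP-D3(BJ)/def2-SVP in the gas phase that comes to 10.0 kcal/mol.

Now the bonds themselves. Along the path the bonds change in one stage. What lengths do O3-C5 and C7-O9 have further on? 50% into the stretch of the path in which the bonds change, the electronic energy at B3LYP-D3(BJ)/def2-SVP in the gas phase stands at 6.4 kcal/mol above the complex of the two partners; O3-C5 is 1.94 Å long (bond order 0.34), C7-O9 is 2.02 Å long (0.26).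

What do O3-C5 and C7-O9 show further on still? 99% into that stretch the energy stands at -18.2 kcal/mol; O3-C5 is 1.44 Å long (bond order 0.90), C7-O9 is 1.43 Å long (0.89). At 99% of that stretch the path is not yet at its end: the energy there lies 7.6 kcal/mol above the minimum at the product end of the path. The calculation finds a -25.8 kcal/mol reaction energy in electronic energy between the minima at the two ends of the path at B3LYP-D3(BJ)/def2-SVP in the gas phase.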